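The reactant `[H]/N=[CH:5]\[C@H:9](C)[C@H:1](C)[OH:8]` is a chain of three carbons that matter. C5 is the imine carbon, doubly bonded to a nitrogen that carries a hydrogen. C9, next to it, bears a methyl group and a hydrogen. C1 bears another methyl group and the hydroxyl oxygen O8. The products are the alkene `C/C=C\C` and the hydroxy imine `[H]/N=C\O`.

Which bonds have to change? O8 moves from one carbon to another: C1-O8 breaks and C5-O8 forms. C9-C5 breaks, so the imine carbon departs with the oxygen. C1-C9 rises to a double bond. The reacting atoms C1, O8, C5 and C9 form a ring of four atoms at the transition state.

What would one expect from the structures alone? The forecaster reasoned that a four-membered ring gives poor orbital overlap. It reasoned that two strong single bonds would have to give way at once, and that the new carbon-oxygen bond and the growing alkene would repay this only in part. The methyl groups and the imine nitrogen were thought to help somewhat, yet the forecaster expected an expensive step all the same. On the sequence, the forecaster thought that the oxygen lone pair would open the change by attacking the imine carbon. It reasoned that C9-C5 would then be pushed out, because the imine carbon could not carry more than four bonds. C1-O8 should in its view yield after that, as the alkene closes. The forecaster pictured a single saddle with no intervening shoulder, and its guess for the transition state was central.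

Two conventions come before any number. On energies, what follows is electronic energy at B3LYP-D3(BJ)/def2-SVP in the gas phase wherever nothing else is named, with each barrier counted from the minimum at the reactant end of the path. On the bonds, bond orders are Wiberg bond orders in the IAO basis.

Where does the top of the path lie, and where do the three bonds around O8 and C5 stand there? In the calculation, at 55% of the stretch of the path in which the bonds change the electronic energy at B3LYP-D3(BJ)/def2-SVP in the gas phase is 72.0 kcal/mol above the minimum at the reactant end of the path, with C5-O8 at 1.59 Å (bond order 0.66), C9-C5 at 1.75 Å (0.65), C1-O8 at 1.99 Å (0.35). The blind forecast that the transition state would be central holds: judged by how far the bond changes have come, the transition state is central.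

How high is that top? The path's own level yields a barrier in electronic energy above the minimum at the reactant end of the path at B3LYP-D3(BJ)/def2-SVP in the gas phase that comes to 72.0 kcal/mol. A single-point energy on the same geometry gives a barrier in electronic energy above the minimum at the reactant end of the path at ωB97M-V/def2-TZVP//B3LYP-D3(BJ)/def2-SVP in the gas phase that comes to 76.8 kcal/mol. Against the first of these values, the blind forecast of 58.0 kcal/mol for the barrier in electronic energy above the minimum at the reactant end of the path at B3LYP-D3(BJ)/def2-SVP in the gas phase came out 14.0 kcal/mol too low.

Do the bonds change one after the other? For the bond being made and the carbon-carbon bond, along the path C5-O8 changes before C9-C5. The midpoints can be set side by side: C5-O8 is half changed at 47% of the stretch of the path in which the bonds change, C1-O8 is half changed at 48% of that stretch, and C9-C5 is half changed at 65% of that stretch. The blind forecast that C9-C5 would change before C1-O8 along the path does not hold: along the path C9-C5 lags behind C1-O8.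

Is there a second stage anywhere on the way? The forecast that the path would run in one stage holds: the path runs in one stage.

What remains to look at is the product end, where the alkene and the hydroxy imine part. There, at 97% of the stretch of the path in which the bonds change the electronic energy at B3LYP-D3(BJ)/def2-SVP in the gas phase is 36.6 kcal/mol above the minimum at the reactant end of the path, with C5-O8 at 1.38 Å (bond order 1.02), C9-C5 at 2.23 Å (0.10), C1-O8 at 2.31 Å (0.02).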